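`[Pd+:5](<-[P:4](C(C)(C)C)(C(C)(C)C)C)(<-[OH:6][B-:2]1([c:1]2ccc(F)cc2)OCCO1)[c:3]1c2c([nH]c1C)c(NCc1c(CC)cccc1C)cc(C(N(C)C)=O)n2`

On both sides of the step, Pd5 keeps C3 of the fused bicyclic ring, P4 and O6, and the ring around B2 stays whole with its oxygens and ethylene bridge. The methyl group, the dimethylamide and the benzylic amine with its ethyl- and methyl-bearing aryl ring also ride along untouched on the fused ring system. The step is drawn here: `[Pd+:5](<-[P:4](C(C)(C)C)(C(C)(C)C)C)(<-[OH:6][B-:2]1([c:1]2ccc(F)cc2)OCCO1)[c:3]1c2c([nH]c1C)c(NCc1c(CC)cccc1C)cc(C(N(C)C)=O)n2>>[Pd:5]([c:3]1c([nH]c2c1nc(cc2NCc1c(CC)cccc1C)C(=O)N(C)C)C)(<-[P:4](C(C)(C)C)(C)C(C)(C)C)(<-[OH:6][B:2]1OCCO1)[c:1]1ccc(cc1)F`. At the start, Pd5 is a cation with those neighbours, and B2 is an anion that holds the fluorophenyl ring at C1, O6 and the oxygens of its ring. At the end of the arrow, both formal charges have vanished. In kind, the step is a transmetalation from a bound boronate. C1 leaves B2 for Pd5. C1 already touches Pd5 at the start, though the drawing shows no bond between the two. P4 belongs to di-tert-butylmethylphosphine. The geometries and energies were taken from a neural network potential named OrbMol v2.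

The forecaster began from the anchoring through O6, reasoning that the ring of Pd5, O6, B2 and C1 was preorganized and needed little reorganization. The electron-rich fluoroaryl ring was pictured sliding from boron to the electron-poor metal, with C1 acting as a carbon nucleophile while B2 turned from tetrahedral to trigonal and its ring oxygens stabilized the emerging neutral boron. The phosphine opposite C1 was judged to keep the new metal-carbon contact fairly long, and O6 was thought to stay attached through a weakening contact. Because C1 already interacted with the metal, the forecaster took the barrier to be modest, mainly the cost of stretching C1-B2 and tilting the ring. The step was judged clearly downhill, since charge separation in the gas phase was expected to collapse and a strong metal-aryl bond to form, against the price of a weaker dative bond from the hydroxyl and some strain between the neighbouring aryl groups. The saddle point was imagined as roughly central in its geometry.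

Around Pd5, C1 faces P4 and O6 faces C3 at the saddle. The potential mimics ωB97M-V/def2-TZVPD. The account of the calculation starts at the metal, where the new partner arrives. Pd5-C1 passes from 2.35 Å before the step to 2.14 Å in the transition state and to 2.02 Å after the step. On the forming bond at the saddle point the forecaster named 2.20 Å, which is 0.06 Å too long. Attention then turns to boron, the atom that gives up its aryl ring. C1-B2 moves from 1.64 Å before the step to 2.00 Å in the transition state. For the breaking bond at the transition state the forecast stood at 1.90 Å, 0.10 Å too short. B2-O6 is 1.55 Å before the step, 1.46 Å at the transition state and 1.38 Å after the step. The remaining values describe the frame around the metal. Pd5-C3 keeps the value 1.97 Å from start to end. The angle C1-Pd5-O6 passes from 69° through 79° at the transition state to 87°. At the transition state the angle P4-Pd5-C1 is 174°, after the step 178°. The energies complete the picture. Barriers count from the starting minimum, in gas-phase electronic energy, unless noted. The step costs a climb of 11.3 kcal/mol in electronic energy to the saddle point, which corresponds to a barrier of 10.5 kcal/mol in free energy at 298 K, low modes treated after Grimme. The path was traced from a single initial conformer. For the barrier in electronic energy the guess was 10.0 kcal/mol, 1.3 kcal/mol too low. The same saddle point costs 12.4 kcal/mol in electronic energy for the reverse step. The end lies 1.1 kcal/mol below the start in electronic energy. In free energy at 298 K, end minus start is -2.4 kcal/mol. For end minus start in electronic energy the guess stood at -15.0 kcal/mol, 13.9 kcal/mol too low. Only this step of the cycle was calculated.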